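`COC(OC)[CH2:6][CH2:7][O:2][CH:9]=[O:4]>>COC(OC)[CH:6]=[CH2:7].[O:2]=[CH:9][OH:4]`

`COC(=O)c1ccc([CH2:6][CH2:7][O:2][CH:9]=[O:4])cc1>>COC(=O)c1ccc([CH:6]=[CH2:7])cc1.[O:2]=[CH:9][OH:4]`

Each of the two reactions drawn here, read from left to right, is an ester pyrolysis (syn elimination of an acid from a carboxylic or carbonic ester).

Both members share one core: a formate ester on a two-carbon chain. O2 is the ester oxygen between C7 and the formyl carbon C9, and O4 is the carbonyl oxygen on C9. C7 is a methylene carbon; C6, next to it, holds H6, one further hydrogen and the varied group. The bond changes are the same in both. The H6-O4 bond forms, the H6-C6 bond breaks and the C7-O2 bond breaks. C6-C7 rises to a double bond, O2-C9 rises to a double bond, and C9-O4 drops to a single bond. H6, C6, C7, O2, C9 and O4 make up a ring of six atoms at the transition state.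

The one change is the group on C6, which sits directly on a reacting atom. In the dimethoxymethyl member, that group is a carbon carrying one hydrogen and two methoxy groups, joined to C6 through that carbon. In the 4-(methoxycarbonyl)phenyl member, it is a benzene ring joined to C6 through one ring carbon, with a methyl ester further off, on the ring carbon opposite.

Each reaction gives formic acid, with O2 as its carbonyl oxygen and the former H6 on O4. The other product is a terminal alkene, with C7 as its methylene end and the varied group still on C6.

The zero of both barriers is the reactant at its lowest located minimum; which barrier is the lower is said only for gaps over 1.0 kcal/mol; the geometries come from the gas phase for both media; the numbers compared are electronic energies at B3LYP-D3(BJ)/def2-SVP.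

In the gas phase, the dimethoxymethyl member has a barrier of 47.6 kcal/mol and the 4-(methoxycarbonyl)phenyl member one of 45.1 kcal/mol: the 4-(methoxycarbonyl)phenyl member has the lower one, by 2.5 kcal/mol.

For the dimethoxymethyl member the barrier in a conductor-like polarizable continuum model of acetonitrile is 47.1 kcal/mol, for the 4-(methoxycarbonyl)phenyl member it is 45.1 kcal/mol: the 4-(methoxycarbonyl)phenyl member has the lower one, by 2.0 kcal/mol.

With the change of medium the dimethoxymethyl member's barrier moves by -0.5 kcal/mol and the 4-(methoxycarbonyl)phenyl member's by 0.0 kcal/mol; the gap, the 4-(methoxycarbonyl)phenyl member's barrier less the dimethoxymethyl member's, goes from -2.5 kcal/mol to -2.0 kcal/mol: a move of 0.5 kcal/mol.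

Among 157 counted pairs that 169 reactions of the class form, a single barrier moves by a median of 0.6 kcal/mol, the gap of a pair by a median of 0.6 kcal/mol, signs left aside; eight of ten gaps keep within 1.4 kcal/mol; counted over the 105 pairs whose gap is called in the gas phase: the same order in the conductor-like model of acetonitrile in 99, the other order in none, too close to call in 6; this pair is among those counted.

Should a further pair of this class come up, the gap in the gas phase carries over to the conductor-like model of acetonitrile as it is, within 1.4 kcal/mol in eight cases of ten; the barriers themselves move no further in this class: 0.6 kcal/mol in the median against 0.6 kcal/mol; what is counted is how the change of medium carries through a pair, not the error of the continuum model.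

Here the gap moves by 0.5 kcal/mol and so lies within the 1.4 kcal/mol that eight of ten keep; the 4-(methoxycarbonyl)phenyl member has the lower barrier in the gas phase and in the conductor-like model of acetonitrile alike: the order holds.

How often such an estimate holds was counted on some computed cases of the class; for further cases it may hold less often.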